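The bonds to be broken in `C[N:6]1[C:5](=[O:9])[C:8](=O)[CH:7]=[C:4]1c1cc(F)cc(F)c1>>C/[N:6]=[C:4](\c1cc(F)cc(F)c1)[CH:7]=[C:8]=O.[C-:5]#[O+:9]` are N6-C5 and C5-C8, and no new bond between two separate atoms is drawn. As drawn, from left to right, this step is a loss of carbon monoxide from a pyrrole-2,3-dione to an imidoylketene. The reactant is built on a five-membered ring of N6, C5, C8, C7 and C4. In it, N6 is the nitrogen of an amide unit with C5 as its carbonyl carbon, bearing O9, and C8 is a ketone carbon between C5 and C7. C7 bears one hydrogen and is drawn double-bonded to C4. N6 bears a methyl group, and C4 bears a phenyl ring with two fluorines, each meta to C4. C5 leaves the ring with O9 as its only partner, as carbon monoxide, drawn with a formal negative charge on C5 and a formal positive charge on O9. C5-O9, a double bond in the reactant, is a triple bond in that product. The other product is an open chain that runs from the methyl group through N6, C4, C7 and C8 to the oxygen on C8. N6-C4 rises to a double bond, an imine unit with the fluorinated phenyl ring on C4. C7-C4 drops to a single bond. C8-C7 rises to a double bond, and the carbonyl bond at C8 completes the cumulated ketene unit, with the hydrogen on C7.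
No structure was relaxed in a solvent model: each such model acts on the gas-phase geometries as they are; each barrier stands above the reactant at its lowest located minimum; barriers are told in electronic energy, at B3LYP-D3(BJ)/def2-SVP. In a conductor-like polarizable continuum model of acetonitrile this step's barrier is 50.1 kcal/mol; in the SMD (solvation model based on density) continuum model of acetonitrile it is 51.8 kcal/mol, a shift of +1.7 kcal/mol with the change of model. With 245 steps of this class counted, eight of ten shifts lie from +1.3 kcal/mol to +1.9 kcal/mol, around a median of +1.6 kcal/mol; this step is one of the counted; it lies within that span. Where a further step of this class comes in, the class's rule gives that step's barrier in the SMD model of acetonitrile as the one in the conductor-like model of acetonitrile plus 1.6 kcal/mol, plus or minus 0.3 kcal/mol, the farthest that the span runs from its median; that margin is on the change of model alone. With this step's own numbers the rule reads 50.1 kcal/mol plus 1.6 kcal/mol, or 51.7 kcal/mol, while the SMD model of acetonitrile gives 51.8 kcal/mol, a distance of 0.1 kcal/mol, inside the margin; without the 1.6 kcal/mol of the rule the gap is 1.7 kcal/mol.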